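For the step `C/[N+:7]([CH2-:3])=[CH:5]/C#N.CC(=O)[C:4]#[CH:6]>>CC(=O)[C:4]1=[CH:6][CH2:3][N:7](C)[C@@H:5]1C#N`, which bonds are made and broken, and how large is the barrier? As drawn, from left to right, this step is a 1,3-dipolar cycloaddition of an azomethine ylide to an alkyne. C5-C4 and C3-C6 have to be made, and no bond has to be broken outright. C4-C6, a triple bond in the alkyne, is drawn as a double bond in the product. The two new bonds join the two ends of the ylide to the two carbons of the alkyne in the same step. The ylide is `C/[N+:7]([CH2-:3])=[CH:5]/C#N`: a chain of C3, N7 and C5 that carries the formal charges as drawn. C3 is a methylene end with two hydrogens and the formal negative charge. N7 holds the formal positive charge and a methyl group. C5 stands in a double bond to N7 and bears one hydrogen and a cyano group. The alkyne is `CC(=O)[C:4]#[CH:6]`: C6 is its terminal carbon with one hydrogen, and C4 bears an acetyl group. The cyano-bearing end of the ylide, C5, is paired with the acetyl-bearing carbon C4, and the methylene end C3 with the terminal carbon C6. The product `CC(=O)[C:4]1=[CH:6][CH2:3][N:7](C)[C@@H:5]1C#N` holds a new five-membered ring of C3, N7, C5, C4 and C6, with its one double bond between C4 and C6. The formal charges are gone: N7 is a neutral nitrogen with three single bonds, one of them to the methyl group. C5 is now a stereocentre with its hydrogen and cyano group, C4 carries the acetyl group on the ring double bond, C6 its hydrogen, and C3 is a ring methylene. Counted from the complex of the two partners: electronic energies, gas phase, geometries from B3LYP-D3(BJ)/def2-SVP throughout. The barriers here count from the complex to which the two molecules first bind: at B3LYP-D3(BJ)/def2-SVP it lies 11.5 kcal/mol below them, and from them the barrier would read -7.4 kcal/mol, a negative number. The depth of the complex is no sharp number here: in a double-zeta basis close partners borrow each other's basis functions, and that lowers both the complex and the transition state by a few kcal/mol against the separated molecules. +0.6 kcal/mol: by so much this step's barrier moves from B3LYP-D3(BJ)/def2-SVP, 4.1 kcal/mol, to B3LYP-D3(BJ)/def2-TZVP, 4.7 kcal/mol. The class's own record, 137 steps computed alike: a median move of +0.9 kcal/mol, eight of ten from +0.2 kcal/mol to +1.4 kcal/mol: this step lies inside that span. What to allow for on a next step of this class computed alike: 0.7 kcal/mol around the barrier at B3LYP-D3(BJ)/def2-SVP with the class's median added, as in eight of ten or more of these steps. On this step itself 4.1 kcal/mol with the median added gives 5.0 kcal/mol, 0.3 kcal/mol from the 4.7 kcal/mol at B3LYP-D3(BJ)/def2-TZVP: within that allowance; without the median added the miss is 0.6 kcal/mol; this step is one of the 137 steps counted.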